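The reaction `Cl[C:9]#[N+:6][N-:8]c1ccccc1.O=[N+]([O-])[CH:1]=[CH2:7]>>O=[N+]([O-])[C@@H:1]1[N:8](c2ccccc2)[N:6]=[C:9](Cl)[CH2:7]1` calls for two new bonds, C9-C7 and N8-C1, and no bond breaks. In the same step C7-C1 drops to a single bond. The three-atom chain of `Cl[C:9]#[N+:6][N-:8]c1ccccc1` runs C9, N6, N8: C9 carries the chlorine, N8 carries the phenyl ring, and N6 stands between them with no substituent. The two-carbon partner `[CH2:7]=[CH:1][N+](=O)[O-]` has the nitro group on C1, and C7 is its methylene end. As drawn, N6 bears a formal positive charge, N8 bears a formal negative charge, and C9 is joined to N6 by a triple bond. In the product `O=[N+]([O-])[C@H:1]1[CH2:7][C:9](Cl)=[N:6][N:8]1c1ccccc1` the formal charges on N6 and N8 are gone, the nitro group keeps its own, and C9 is joined to N6 by a double bond. N6-N8 is drawn as a single bond on both sides of the arrow. The labels fix the pairing of the ends: N8, with its phenyl ring, bonds to C1, with its nitro group, and C9, with its chlorine, bonds to C7. Each end of the chain meets one carbon of the double bond, so a ring closes. Counted in the product, that ring has five atoms: C1, N8, N6, C9 and C7. C1 now carries a hydrogen, the nitro group, N8 and C7, four different substituents, and the product is drawn with one configuration at that carbon. The chlorine stays on C9 and the phenyl ring stays on N8, and every atom of both reactants reappears in the product. How high is the barrier on the way from the two partners to this ring?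

No structure was relaxed in a solvent: each number there rests on single points at the gas-phase geometries and is set against the gas phase; energies are electronic, at B3LYP-D3(BJ)/def2-SVP, the barrier counted from the complex of the two partners; 0.5 kcal/mol or less counts as about the same. The calculation gives a barrier of 0.6 kcal/mol in the gas phase. With the conductor-like model, acetonitrile lowers the barrier by 0.5 kcal/mol; toluene lowers it by 0.3 kcal/mol: both count as about the same as in the gas phase. With SMD, acetonitrile lowers the barrier by 0.4 kcal/mol; toluene lowers it by 0.2 kcal/mol: both count as about the same as in the gas phase. The conductor-like model and SMD lie within 0.5 kcal/mol of each other in the barrier, for each solvent. By charge is meant the IAO charge. The labelled atoms are C1 and C7 of the two-carbon partner and C9, N6 and N8 of the three-atom chain; at them C9-C7 and N8-C1 form, C7-C1 drops to a single bond, and N6-N8 is drawn as a single bond throughout. At the transition state the labelled atoms bear about as much charge, signs aside, as at the reactant end of the path. Take 100 steps computed alike whose labelled atoms bear about as much charge, signs aside, at the transition state: acetonitrile in the conductor-like model lowers the barrier in 48 of them, leaves it about the same in 35 and raises it in 17; this step is among the 35 with about the same barrier; in SMD acetonitrile leaves this step's barrier about the same.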